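How far has the ring opened at the saddle point when `C=[C:7]1[C-:5](C)[N@H+:6]1C` turns into `C=C=C(C)NC`? Let us draw both sides and read them slowly.

The reactant is a three-membered ring of C5, N6 and C7. C5 carries a methyl group and a formal negative charge. N6 carries a methyl group, a hydrogen and a formal positive charge. C7 carries the double bond to the methylene group outside the ring. With labels, the whole step reads `C=[C:7]1[C-:5](C)[N@H+:6]1C>>C=[C:7]=[C:5](C)[NH:6]C`.

In the product the ring is gone. N6 is a neutral amine nitrogen bonded to C5 and to its methyl group, and C7 is the middle carbon of an allene. Setting the two drawings side by side, we find one bond to lose and one to strengthen: N6-C7 breaks, and C5-C7 rises to a double bond. The bond between C5 and N6 is single in both drawings. No hydrogen changes its place. The three reacting atoms are the ring itself, so the transition state is a ring of three atoms.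

What do we want to ask, then? How long is the breaking bond at the saddle point, what bond order is left in it, and which side does that picture look like? Only after that: how high is the climb, and how do the two sides compare?

The RGD1 data set reports no path followed from this saddle point at a DFT level; it assigned the saddle point to this reaction with a trained classifier. The saddle point and the energies are the set's: electronic energies at B3LYP-D3/TZVP in the gas phase, each side as the set optimised it. Ours, at B3LYP-D3(BJ)/def2-SVP on the set's geometries, are the bond orders (Wiberg, IAO basis) and the IAO charges.

We begin with the breaking bond, and the optimised saddle point has N6-C7 measuring 1.68 Å at the transition state. Its electronic counterpart is a bond order of 0.64 for N6-C7, and beside it we write a bond order of 1.50 for C5-C7. On how far the breaking bond has come: N6-C7 has made 28% of its change in bond order. On which side the picture looks like: the transition state is early.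

Now the energies. For the ring opening the calculation finds a 4.9 kcal/mol barrier above the reactant. Comparing the two sides, we write down a reaction energy that comes to -51.9 kcal/mol. For the way back, closing the allene amine to the charged ring, there is a 56.9 kcal/mol reverse barrier above the product.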